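Which bonds have to be made, and which broken, in `C[c:9]1[cH:6][cH:1]c(=O)o[cH:5]1.C[C:3]#[C:2]Br>>C[C:9]1=[CH:6][C@@H:1]2C(=O)O[C@H:5]1[C:3](C)=[C:2]2Br`?

The step drawn here, read from left to right, is a Diels-Alder reaction of a 2-pyrone with an alkyne.

Two bonds form: C1-C2 and C5-C3. Each joins a ring carbon of the pyrone `Cc1ccc(=O)oc1` to a carbon of the alkyne `CC#CBr`. No bond breaks.

Which bonds change their order? Written with alternating bonds, the pyrone ring has C1-C6 and C9-C5 as double bonds and C6-C9 as the single bond between them. C1-C6 drops to a single bond, C9-C5 drops to a single bond, and C6-C9 rises to a double bond. In the alkyne, the triple bond C2-C3 becomes a double bond.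

What sits at the reacting atoms? C1 bears a hydrogen and is bonded to the ring carbonyl carbon. C5 bears a hydrogen and is bonded to the ring oxygen. C9 carries a methyl group and C6 a hydrogen. On the alkyne, C2 carries the bromine and C3 a methyl group. The new bonds link C1, the carbonyl end of the pyrone, to the bromine-bearing C2, and C5, the oxygen end, to the methyl-bearing C3.

What is new in the product `C[C:9]1=[CH:6][C@@H:1]2C(=O)O[C@H:5]1[C:3](C)=[C:2]2Br`? C1 and C5 are now bridgeheads, each with a hydrogen and three ring bonds. Three bridges of two atoms each join them: the carbonyl carbon with the ring oxygen, C6 with C9, and C2 with C3. The double bond C2-C3 keeps the bromine on C2 and the methyl group on C3, and the double bond C6-C9 keeps the hydrogen on C6 and the methyl group on C9.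

Electronic energies in the gas phase, barriers from the separated molecules; both levels on geometries from B3LYP-D3(BJ)/def2-SVP.

+2.5 kcal/mol: by so much this step's barrier moves from B3LYP-D3(BJ)/def2-SVP, 20.1 kcal/mol, to B3LYP-D3(BJ)/def2-TZVP, 22.6 kcal/mol.

Eight of ten of the 163 steps of its class computed alike show a move between +2.9 kcal/mol and +4.6 kcal/mol, with a median of +3.7 kcal/mol: this step lies under the lower end of that span.

For a next step of this class computed alike: add the class's median to the barrier at B3LYP-D3(BJ)/def2-SVP and allow for 0.9 kcal/mol: in eight of ten or more of these steps the sum lay that near the barrier at B3LYP-D3(BJ)/def2-TZVP.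

For this step the sum is 23.8 kcal/mol and the barrier at B3LYP-D3(BJ)/def2-TZVP 22.6 kcal/mol: 1.2 kcal/mol apart, outside the allowance; taken as it is, the barrier at B3LYP-D3(BJ)/def2-SVP misses that at B3LYP-D3(BJ)/def2-TZVP by 2.5 kcal/mol; this step is itself among the 163 steps counted.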